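Question: which bonds are made and which are lost between the two sides of this step, and what margin belongs on a further step drawn the same way?

The groups at the reacting atoms can be read from the reaction as drawn, `C[C:12]1=[CH:5][CH2:11][CH2:9][CH:8]=[C:10]1c1ccccn1.[CH:4]#[CH:7]>>C[c:12]1[cH:5][cH:11][cH:9][cH:8][c:10]1-c1ccccn1.[CH2:4]=[CH2:7]`. The step drawn here, read from left to right, is a transfer of two hydrogens from a cyclohexadiene to an alkyne, drawn as one step.

C11 and C9 are neighbouring ring carbons of `C[C:12]1=[CH:5][CH2:11][CH2:9][CH:8]=[C:10]1c1ccccn1`, joined by a single bond, and each carries two hydrogens, one of them named: H11 on C11, H9 on C9. On its other side C11 is bonded to C5, a ring carbon with one hydrogen, and C5 is double-bonded to C12, which bears the methyl group. On its other side C9 is bonded to C8, also a ring carbon with one hydrogen, and C8 is double-bonded to C10, which bears a pyridine ring, attached through the pyridine carbon next to the nitrogen. A single bond between C12 and C10 closes the six-membered ring. The second molecule on the left, `[CH:4]#[CH:7]`, is acetylene: C4 and C7 are joined by a triple bond and carry one hydrogen each.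

On the right, `C[c:12]1[cH:5][cH:11][cH:9][cH:8][c:10]1-c1ccccn1` is a benzene ring bearing the methyl group and the pyridine ring on neighbouring carbons, and C11 and C9 carry one hydrogen each. The second product, `[CH2:4]=[CH2:7]`, is ethylene, with C4 and C7 joined by a double bond and carrying two hydrogens each. Two bonds form, H11-C4 and H9-C7, and two break, H11-C11 and C9-H9.

The two levels differ in how the energy is computed, not in the structures: the geometries are those of B3LYP-D3(BJ)/def2-SVP; each reaction energy is taken between the separate, relaxed molecules of the two sides; the comparison is of electronic energies in the gas phase. This step's reaction energy is -54.9 kcal/mol at B3LYP-D3(BJ)/def2-SVP and -53.7 kcal/mol at B3LYP-D3(BJ)/def2-TZVP, a shift of +1.2 kcal/mol. Among the 46 steps counted for this class, the same change of level shifts the reaction energy by +0.9 kcal/mol in the median, by +0.6 kcal/mol to +1.4 kcal/mol in eight of ten; this step is among those counted and lies inside that span. As to a further step of the class, its reaction energy at B3LYP-D3(BJ)/def2-SVP plus 0.9 kcal/mol stands for the one at B3LYP-D3(BJ)/def2-TZVP, usually to within 0.5 kcal/mol (how far that span reaches from its median); it is the shift's spread that the margin measures: how near either level comes to the true value is another matter; 0.5 kcal/mol of margin on a median of 0.9 kcal/mol is more than half: what carries to a further step is the direction of the shift more than its size. Applied to this step, the rule turns -54.9 kcal/mol into -54.0 kcal/mol (plus 0.9 kcal/mol), against -53.7 kcal/mol at B3LYP-D3(BJ)/def2-TZVP; the two values lie 0.3 kcal/mol apart, inside the margin; taken over unchanged, the value at B3LYP-D3(BJ)/def2-SVP would lie 1.2 kcal/mol from the one at B3LYP-D3(BJ)/def2-TZVP.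

How often such an estimate holds was counted on some computed cases of the class; for further cases it may hold less often.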